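`C/[C:8](C1OCCO1)=[S+:5]\[O-:9].C[C:4]#[C:7]Br>>C[C@:8]1(C2OCCO2)[S:5][O:9][C:4](C)=[C:7]1Br`

`C/[C:8](c1c(F)c(F)c(F)c(F)c1F)=[S+:5]\[O-:9].C[C:4]#[C:7]Br>>C[C@@:8]1(c2c(F)c(F)c(F)c(F)c2F)[S:5][O:9][C:4](C)=[C:7]1Br`

The two reactions drawn here belong to one class: read from left to right, each is a 1,3-dipolar cycloaddition of a sulfine (a thiocarbonyl oxide) to an alkyne.

One change separates the two drawings: the group on C8. The 1,3-dioxolan-2-yl member has a saturated five-membered ring there, with two oxygens in it, bonded through the carbon that stands between those oxygens. The pentafluorophenyl member has a benzene ring there, with fluorine on five of its carbons, bonded through the sixth. Either way the group sits directly on a reacting atom, one that gains a bond.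

Everything else is shared. In each sulfine, C8 also carries a methyl and is double-bonded to S5, and S5 is bonded to O9; the formal plus charge is on S5, the formal minus charge on O9. The partner is the same alkyne in both: C4 carries the methyl, C7 carries the bromine, and a triple bond joins them.

Bond changes, the same for both members: C8-C7 forms and O9-C4 forms. Nothing breaks outright as drawn. C8-S5 drops to a single bond, and C7-C4 drops to a double bond. Each product is a ring of five atoms, running C8, S5, O9, C4, C7, with sulfur and oxygen as neighbours and the formal charges gone. In that ring C4 has its methyl, C7 has its bromine, and C8 holds four different substituents: the methyl, the varied group, S5 and C7.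

A gap is called only where it is larger than 1.0 kcal/mol; each structure is the one optimised in the gas phase, with the solvent model added by a single-point calculation; the two barriers have the same kind of zero: the separated molecules; the kind of energy and the level stay the same throughout: electronic energy, at B3LYP-D3(BJ)/def2-SVP.

For the 1,3-dioxolan-2-yl member the barrier in the gas phase is 12.8 kcal/mol, for the pentafluorophenyl member it is 11.8 kcal/mol: 1.0 kcal/mol apart, and so too close to call.

The 1,3-dioxolan-2-yl member comes to a barrier of 14.6 kcal/mol in a conductor-like polarizable continuum model of toluene, the pentafluorophenyl member to one of 13.5 kcal/mol, a gap of 1.1 kcal/mol with the pentafluorophenyl member as the lower.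

With the change of medium the 1,3-dioxolan-2-yl member's barrier moves by +1.8 kcal/mol and the pentafluorophenyl member's by +1.7 kcal/mol; taken as the pentafluorophenyl member's barrier less the 1,3-dioxolan-2-yl member's, the gap is -1.0 kcal/mol in the gas phase and -1.1 kcal/mol in the conductor-like model of toluene, a move of 0.1 kcal/mol.

Taking the counted pairs of the class together, 562 pairs of 457 reactions, the median size of a barrier's move is 1.6 kcal/mol, that of a gap's move 0.2 kcal/mol; 0.5 kcal/mol or less is the move of eight gaps in ten; of the 276 pairs whose gap is called in the gas phase, the order in the conductor-like model of toluene is the same in 243, the reverse in none and too close to call in 33; this pair is among those counted.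

With a further pair of the class in view, what the gap is in the gas phase serves as the estimate in the conductor-like model of toluene, and eight of ten stay within 0.5 kcal/mol of that; a barrier by itself moves by 1.6 kcal/mol in the median, at least twice as far as a gap (0.2 kcal/mol); how true the continuum model is lies outside these numbers.

The gap of this pair moves by 0.1 kcal/mol, which lies within the 0.5 kcal/mol that covers eight cases of ten; and an order that cannot be called in the gas phase is called in the conductor-like model of toluene: the lower barrier is the pentafluorophenyl member's.

How often such an estimate holds was counted on some computed cases of the class; for further cases it may hold less often.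

The def2-SVP basis is too small for the bonds of oxidised sulfur. Outside that comparison, on the same geometries, the more reliable ωB97M-V/def2-TZVP gives gas-phase barriers of 23.1 kcal/mol for the 1,3-dioxolan-2-yl member and 21.8 kcal/mol for the pentafluorophenyl member.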